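In `O=C[C:6]([CH2:7][CH2:4][CH:3]=[CH2:2])=[CH2:9]>>O=C[C:6](=[CH2:7])[CH2:9][CH2:2][CH:3]=[CH2:4]` the formyl group sits on C6, next to the reacting carbons C7 and C9, while C2, C3, C4, C7 and C9 carry hydrogens only. C6 stands in the middle of one three-carbon unit, C7, C6 and C9, and C3 stands in the middle of the other, C2, C3 and C4. The formyl group stays on C6 on both sides of the arrow.

C2-C9 forms and C4-C7 breaks. C3-C4 rises to a double bond, and C7-C6 rises to a double bond. C2-C3 drops to a single bond, and C6-C9 drops to a single bond.

As drawn, from left to right, this step is a Cope rearrangement.

The path in question runs through a boat: at the saddle point the six reacting atoms lie roughly as in the boat form of cyclohexane.

The forecaster reasoned that reactant and product were the same molecule. It concluded that the transition state should sit central, with neither end of the path favoured. The two bond changes were expected to run together, in a single stage through one saddle point. The forecaster argued that the formyl group on C6 could not make one bond change lead the other. The forecaster thought that the boat would cost extra energy over the chair, and that the formyl group would trim the barrier a little.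

Now to the calculation. The level is B3LYP-D3(BJ)/def2-SVP in the gas phase and the energies are given in electronic energy, unless something else is named; a barrier is counted from the minimum at the reactant end of the path. By bond order is meant the Wiberg bond order in the IAO basis, by charge the IAO charge.

The atoms to watch are C2 and C9 on one side, C4 and C7 on the other. 4% into the stretch of the path in which the bonds change, the electronic energy at B3LYP-D3(BJ)/def2-SVP in the gas phase stands at 17.5 kcal/mol above the minimum at the reactant end of the path; C2-C9 is 2.57 Å long (bond order 0.05), C4-C7 is 1.65 Å long (0.92).

How high is the barrier? The calculation gives a barrier in electronic energy above the minimum at the reactant end of the path at ωB97M-V/def2-TZVP//B3LYP-D3(BJ)/def2-SVP in the gas phase that comes to 45.0 kcal/mol. The path itself has a barrier in electronic energy above the minimum at the reactant end of the path at B3LYP-D3(BJ)/def2-SVP in the gas phase that comes to 39.0 kcal/mol. The blind forecast of 38.0 kcal/mol for the barrier in electronic energy above the minimum at the reactant end of the path at B3LYP-D3(BJ)/def2-SVP in the gas phase lies 1.0 kcal/mol under the calculated value and counts as a hit.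

Do C2-C9 and C4-C7 change one after the other? C2-C9 reaches half of its change at 53% of the stretch of the path in which the bonds change, and C4-C7 reaches half of its change at 47% of that stretch. On their sequence, the blind forecast that the two bonds would change together along the path has the numbers leaning against it: they put the breaking of C4-C7 slightly ahead, though not by enough on every measure for a firm call.

How many stages does the path have? The forecast that the path would run in one stage holds: the path has a single stage.

Where does the transition state lie? The transition state lies at 51% of the stretch of the path in which the bonds change. The blind forecast that the transition state would be central holds: the two forming and breaking bonds have made 52% of their change in bond order at the transition state, on average: by that measure (under 40% early, over 60% late) it is central; where it lies on the way, in per cent of the stretch, is another measure.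

Back to C2 and C9, and to C4 and C7: 50% into the stretch of the path in which the bonds change, the electronic energy at B3LYP-D3(BJ)/def2-SVP in the gas phase stands at 38.9 kcal/mol above the minimum at the reactant end of the path; C2-C9 is 2.14 Å long (bond order 0.44), C4-C7 is 2.14 Å long (0.45).

At 50% of that stretch the path is not yet at its end: the energy there lies 36.0 kcal/mol above the minimum at the product end of the path. The calculation finds a 2.9 kcal/mol reaction energy in electronic energy between the minima at the two ends of the path at B3LYP-D3(BJ)/def2-SVP in the gas phase.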